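Let us put both rings on the board and read what is drawn. The amino member is `C[C:7]1=[C:3](N)N[C:8](N)=[N:1]C1` and the methyl member is `C[C:3]1=[C:7](C)C[N:1]=[C:8](N)N1`. Each is a six-membered ring that holds a double bond C3-C7 and a double bond C8-N1. C7 carries a methyl group in both, C8 carries an amino group in both, and a ring nitrogen with its hydrogen links C3 to C8. In the step we follow, written for the amino member as `C[C:7]1=[C:3](N)N[C:8](N)=[N:1]C1>>C[C:7]12C[N:1]1[C:8]1(N)N[C:3]12N`, C8-C3 forms and C7-N1 forms. The four reacting atoms make a ring of four atoms at the transition state. The one group we change sits directly on C3, an atom that takes on a new bond.

What would one expect from the drawings alone? A forecaster who saw only the structures pictured a polar transition state with charge spread unevenly over the alkene carbons. It reasoned that an extra nitrogen on C3 could share positive character through its lone pair, and that a methyl group could help only weakly. It also argued that the lone pairs gathering around C3 should support the forming bonds already on the way up. The forecaster expected the amino group to give the easier climb by a clear margin.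

Now we need energies, and what follows is electronic energy at ωB97M-V/def2-TZVP on geometries from B3LYP-D3(BJ)/def2-SVP in the gas phase wherever nothing else is named, with each barrier counted from the minimum at the reactant end of the path. For our pair the calculation gives that the barrier in electronic energy above the minimum at the reactant end of the path at ωB97M-V/def2-TZVP//B3LYP-D3(BJ)/def2-SVP in the gas phase of the amino member lies 1.5 kcal/mol below that of the methyl member. On the direction: the blind forecast that the amino member would have the lower barrier holds: the barrier in electronic energy above the minimum at the reactant end of the path at ωB97M-V/def2-TZVP//B3LYP-D3(BJ)/def2-SVP in the gas phase for the amino member, 100.3 kcal/mol, is lower than that for the methyl member, 101.8 kcal/mol. On the size: the blind forecast of 3.0 kcal/mol for the gap by which the amino member would lie below the other, both barriers taken in electronic energy above the minimum at the reactant end of the path at ωB97M-V/def2-TZVP//B3LYP-D3(BJ)/def2-SVP in the gas phase, came out 1.5 kcal/mol too large, which counts as a hit.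

Next we look at the two transition states, and by bond order is meant the Wiberg bond order in the IAO basis, at B3LYP-D3(BJ)/def2-SVP. C8-C3 is the bond to ask about at once, with the changed group on one of its ends. The calculation gives that C8-C3 has made 55% of its change in bond order at the transition state of the amino member, and that C8-C3 has made 50% of its change in bond order at the transition state of the methyl member. How does its partner bond stand? In one ring C7-N1 is further along than C8-C3 at the transition state of the amino member, and in the other, at the transition state of the methyl member, C8-C3 is less advanced than C7-N1. Across the pair, the two members are about the same in the mean share of their change in bond order that the two forming bonds have made, the share of its change in bond order that C7-N1 has made and the synchronicity, all at the transition state. On the place of the saddle point along the path, the calculation gives that the transition state is late in both members. Where does the step end? By the calculation, the reaction energy in electronic energy between the minima at the two ends of the path at ωB97M-V/def2-TZVP//B3LYP-D3(BJ)/def2-SVP in the gas phase for the amino member, 78.6 kcal/mol, is higher than that for the methyl member, 76.3 kcal/mol.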